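Take the reaction `Cl[C:6]#[N+:8][O-:5].C[C:2](C(F)(F)F)=[O:1]>>C[C@@:2]1(C(F)(F)F)[O:5][N:8]=[C:6](Cl)[O:1]1` and find in it the two bonds to be made, C6-O1 and O5-C2. The step drawn here, read from left to right, is a 1,3-dipolar cycloaddition of a nitrile oxide to a carbonyl group.

What are the two molecules? The first is a nitrile oxide, a chain that runs from chlorine through C6 and N8 to O5. C6 carries the chlorine and is triple-bonded to N8, N8 bears a formal positive charge and O5 a formal negative charge. The second is trifluoroacetone, a ketone whose carbonyl carbon C2 carries a methyl group and a trifluoromethyl group and is double-bonded to O1. And the multiple bonds? C6-N8 is a double bond in the product, and O1-C2 drops to a single bond. What do you get? A neutral ring of five atoms, with no formal charge on any atom. In that ring, C2 holds two oxygens, O1 and O5, beside its methyl and trifluoromethyl groups, and it is a stereocentre, drawn with one configuration.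

A solvent model enters by single points alone, on the geometries optimised in the gas phase; one level serves throughout, B3LYP-D3(BJ)/def2-SVP, and the energies are electronic; a barrier is counted from the separated molecules. This step's barrier is 4.4 kcal/mol in the gas phase and 5.9 kcal/mol in a conductor-like polarizable continuum model of toluene: the change of medium shifts the barrier by +1.5 kcal/mol. Among the steps counted for the class, 72 in all, the median shift of the barrier is +1.5 kcal/mol; eight of ten lie between +1.2 kcal/mol and +1.9 kcal/mol; this step belongs to those counted and lies within that span. Should a further step of the class come up, add 1.5 kcal/mol to its barrier in the gas phase to estimate the one in the conductor-like model of toluene; the margin that goes with the estimate is 0.4 kcal/mol, the farthest that the span runs from its median; the margin is as wide as the shift scatters in the class and says nothing of a model's accuracy. For the step at hand, 4.4 kcal/mol plus 1.5 kcal/mol gives 5.9 kcal/mol, the very value computed in the conductor-like model of toluene, to the tenth; the barrier in the gas phase, left as it is, lies 1.5 kcal/mol from the value computed in the conductor-like model of toluene.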